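What could the forecaster see? It saw the drawn structures, the bonds that change, the level and the medium, and it saw no number of the calculation. The reaction as drawn is `Clc1cccc(/[CH:3]=[S+:7]/[O-:6])c1.C[C:5]#[C:4]C=O>>C[C:5]1=[C:4](C=O)[O:6][S:7][C@H:3]1c1cccc(Cl)c1`. As drawn, from left to right, this step is a 1,3-dipolar cycloaddition of a sulfine (a thiocarbonyl oxide) to an alkyne. Partner A is `[O-:6]/[S+:7]=[CH:3]/c1cccc(Cl)c1`, which bears C3, O6 and S7, and partner B is `C[C:5]#[C:4]C=O`, which bears C4 and C5.

What do the drawings show? In partner A, C3 carries one hydrogen and an aryl ring with a chlorine in the meta position. C3 is double-bonded to S7, and S7 is bonded to O6, with a formal plus on S7 and a formal minus on O6. In partner B, a triple bond joins C5 and C4. C5 carries the methyl group and C4 carries the aldehyde. C3-C5 and O6-C4 are the new bonds, and C3-S7 drops to a single bond. The product ring has five atoms, namely C3, C5, C4, O6 and S7, and it keeps a double bond between C5 and C4.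

What would a reader of these structures expect? The forecaster pictured the sulfine as a three-atom dipole running from C3 through S7 to O6. It reasoned that the aldehyde would polarise the alkyne and that C5 would be the electrophilic site. The forecaster expected the attack of C3 on C5 to be the main interaction. O6 was thought to be the poorer nucleophile toward carbon.

Those thoughts led to three guesses. The forecaster expected a moderate barrier in free energy above the complex of the two partners. It judged that the aldehyde would lower that barrier substantially. The forecaster expected a definite length for C3-C5 at the transition state, and it expected O6-C4 to be noticeably longer. It reasoned that one forming bond would be advanced while the other would only be beginning. The forecaster thought that the alkyne should still be largely intact. It concluded that the transition state should sit midway between reactants and product, and that it should be called central.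

What kind of path joins the two ends? The path has a single stage.

How do the frontier orbitals of the two partners line up? Partner A has the HOMO of partner A at -6.4 eV at B3LYP-D3(BJ)/def2-SVP and the LUMO of partner A at -2.8 eV at B3LYP-D3(BJ)/def2-SVP. Partner B has the HOMO of partner B at -7.4 eV at B3LYP-D3(BJ)/def2-SVP and the LUMO of partner B at -1.8 eV at B3LYP-D3(BJ)/def2-SVP. Across the pair, the gap from the HOMO of partner A to the LUMO of partner B at B3LYP-D3(BJ)/def2-SVP, 4.6 eV, and the gap from the HOMO of partner B to the LUMO of partner A at B3LYP-D3(BJ)/def2-SVP, 4.5 eV, are about the same.

Now the energies. For these, the level is ωB97X-D/def2-TZVP//B3LYP-D3(BJ)/def2-SVP in the gas phase and the energies are given in free energy (low modes after Grimme, 1 M), unless something else is named; a barrier is counted from the complex of the two partners. Closing the ring comes with a reaction energy in free energy (low modes after Grimme, 1 M) between the minima at the two ends of the path at ωB97X-D/def2-TZVP//B3LYP-D3(BJ)/def2-SVP in the gas phase that comes to -39.8 kcal/mol.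

How high is the climb in free energy? With the saddle point and the minima on both sides kept as optimised at B3LYP-D3(BJ)/def2-SVP, the barrier in free energy (low modes after Grimme, 1 M) above the complex of the two partners in the gas phase comes to 18.4 kcal/mol at B3LYP-D3(BJ)/def2-SVP, 23.4 kcal/mol at B3LYP-D3(BJ)/def2-TZVP, 22.2 kcal/mol at M06-2X/6-311+G(d,p), 21.7 kcal/mol at PBE0-D3(BJ)/def2-TZVP and 27.4 kcal/mol at ωB97X-D/def2-TZVP. The blind forecast of 22.0 kcal/mol for the barrier in free energy (low modes after Grimme, 1 M) above the complex of the two partners at ωB97X-D/def2-TZVP//B3LYP-D3(BJ)/def2-SVP in the gas phase lies 5.4 kcal/mol under the calculated value.

How long are the forming bonds at the saddle point? The product ring gives a yardstick, with C3-C5 at 1.52 Å at the product end of the path and O6-C4 at 1.37 Å. The optimised structure has C3-C5 at 2.15 Å at the transition state. The forecast of 2.15 Å for C3-C5 is exactly the calculated value and counts as a hit. For the remaining bond, the same structure has O6-C4 at 2.19 Å. The forecast of 2.50 Å for O6-C4 is 0.31 Å longer than the calculated value.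

What do the atoms of the new bonds carry? Charges are IAO charges and bond orders are Wiberg bond orders in the IAO basis, at B3LYP-D3(BJ)/def2-SVP. For C3, the comparison runs from a charge of -0.36 e on C3 at the reactant end of the path to a charge of -0.27 e on C3 at the transition state. For C4, it runs from a charge of -0.11 e on C4 at the reactant end of the path to a charge of -0.01 e on C4 at the transition state. For C5, it runs from a charge of 0.00 e on C5 at the reactant end of the path to a charge of -0.03 e on C5 at the transition state.

How far have the bonds come? Among the bonds of the old framework, the calculation has a bond order of 1.25 for C3-S7, a bond order of 2.34 for C5-C4 and a bond order of 1.16 for O6-S7. For the new pair, the bond order of O6-C4 at the transition state, 0.26, is smaller than that of C3-C5, 0.37. C3-C5 has covered 37% of the way to its product bond order at the transition state, and O6-C4 has covered 25% of the way to its product bond order. On average the two forming bonds stand at 31% of their change in bond order. The blind forecast that the transition state would be central does not hold: this is an early transition state.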